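Bonds to make and break in `FC(F)(F)/[CH:9]=[CH:8]/[CH:5]=[CH:2]/CCC/[CH:4]=[CH:6]/C(F)(F)F>>FC(F)(F)[C@@H:9]1[CH:8]=[CH:5][C@@H:2]2CCC[C@@H:4]2[C@H:6]1C(F)(F)F`: C9-C6 and C2-C4 are the new ones, and the list of bonds lost outright is empty. As drawn, from left to right, this step is an intramolecular Diels-Alder reaction.

Left side, for my own reference: one open chain with three double bonds, all drawn trans, and no ring. At one end stands a conjugated pair of double bonds, C9-C8 and C5-C2, joined through the single bond C8-C5. Three methylene groups link C2 to C4. The third double bond, C6-C4, stands at the far end of the chain.

Right side: one molecule with two fused rings and one remaining double bond. C9-C8 drops to a single bond. C5-C2 drops to a single bond. C6-C4 drops to a single bond. C8-C5 rises to a double bond.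

The six-membered ring runs through C9, C8, C5, C2, C4 and C6. The five-membered ring is made of C2, C4 and the three methylene groups, and the two rings share the new bond C2-C4.

Now the four carbons that gain a bond. C9 and C6 each carry a trifluoromethyl group and a hydrogen, and the new bond C9-C6 puts these two groups on neighbouring ring carbons. C2 and C4 each carry a hydrogen and one end of the methylene link. In the product all four of these carbons are stereocentres, each drawn with a defined configuration.

The two reaction energies told here are taken between the reactant and the product, each at its lowest located minimum, as the product side's energy less the reactant side's; throughout this class one molecule becomes another; geometries, harmonic frequencies and energies are all computed at B3LYP-D3(BJ)/def2-SVP in the gas phase; free energies are for ideal gases at 298.15 K, each species at 1 atm. The correction of this step is +9.1 kcal/mol: its reaction energy is -35.3 kcal/mol in electronic energy and -26.2 kcal/mol in free energy. This correction is made of +2.4 kcal/mol in zero-point energy and thermal enthalpy and +6.7 kcal/mol in the entropy term. Across all classes, over 14,077 computed steps in which one molecule becomes another (none larger than 26 non-hydrogen atoms), the median of the corrections is 0.0 kcal/mol and four in five fall between -1.7 kcal/mol and +2.8 kcal/mol; a step of an unknown class can go by its electronic reaction energy alone, give or take 2.8 kcal/mol. In this class by itself 360 steps are counted: a median correction of +7.5 kcal/mol, with four in five from +6.3 kcal/mol to +9.1 kcal/mol; this step's own correction lies at the upper end of that range. Knowing the class sharpens the estimate: add 7.5 kcal/mol to the electronic reaction energy of a further step to reach the one in free energy, margin 1.6 kcal/mol, as far as that range reaches from the median; it is the correction's spread that the margin measures: how accurate the reaction energy is at this level is another matter. Here the rule by the count of molecules leaves -35.3 kcal/mol as it stands, and the calculation gives -26.2 kcal/mol: a gap of 9.1 kcal/mol, outside that rule's margin of 2.8 kcal/mol. The class's rule on this step: -35.3 kcal/mol plus 7.5 kcal/mol gives -27.8 kcal/mol, 1.6 kcal/mol from the computed -26.2 kcal/mol, inside the class's margin of 1.6 kcal/mol; on this step the class's rule is the closer of the two.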